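What happens when `C/C=C(/C)CO` meets `C=N` in this step, and how high is the pass that they have to cross?

Let us write the step out in full, with its reacting atoms labelled: `C/C=[C:3](/[CH3:2])[CH2:4]O.[NH:8]=[CH2:6]>>CC=[C:3]=[CH2:2].O[CH2:4][CH2:6][NH2:8]`. Now read the groups off the drawing, slowly. In the alcohol, C3 is an alkene carbon, and it bears two groups that matter here. One is the methyl carbon C2, which carries H2. The other is the hydroxymethyl carbon C4, with its oxygen attached. In the imine, C6 is a methylene end, doubly bonded to N8, and N8 has one hydrogen of its own.

Compare the two sides of the arrow and you can see what must change. C4-C6 forms and N8-H2 forms: those are the two new bonds. C4-C3 breaks and H2-C2 breaks. C2-C3 rises to a double bond, which leaves C3 as the central carbon of an allene. C6-N8 drops to a single bond. The products are the allene `[CH2:2]=[C:3]=CC` and the amino alcohol `[NH2:8][CH2:6][CH2:4]O`. The atoms C2, C3, C4, C6, N8 and H2 make up the ring of six atoms at the transition state.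

What would one expect from these structures alone? The forecaster reasoned that moving a saturated carbon through a cyclic array should cost far more than moving a hydrogen. The forecaster argued that the bond from C3 to C4 would be strong and that a carbon would bridge two centres poorly. The forecaster thought that neither the hydroxyl group nor the imine would lower the cost much. The forecaster guessed a figure for the barrier on that reasoning. The forecaster pictured N8 as the most basic site and H2 as the most mobile atom. The forecaster reasoned that N8 would pull H2 toward itself. The forecaster expected H2-C2 to change before N8-H2 along the path. The forecaster reasoned that an endothermic step with the allene forming late should have a transition state like the products, and it concluded that the transition state would be late. The forecaster expected no intermediate, and it judged that the path would run in one stage.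

Now to the calculation, and to how its figures are counted. Barriers are counted from the complex of the two partners; unless something else is named they are given in electronic energy, in the gas phase, at B3LYP-D3(BJ)/def2-SVP. Bond orders are Wiberg bond orders in the IAO basis and charges are IAO charges.

Two atoms travel in this step, H2 from C2 to N8 and C4 from C3 to C6. Look at the distances around them: at 1% of the stretch of the path in which the bonds change the electronic energy at B3LYP-D3(BJ)/def2-SVP in the gas phase is 26.5 kcal/mol above the complex of the two partners, with C4-C6 at 2.71 Å (bond order 0.01), N8-H2 at 1.76 Å (0.09), C4-C3 at 1.53 Å (1.00), H2-C2 at 1.11 Å (0.83).

Take the hydrogen's two bonds next. H2-C2 is half changed at 13% of the stretch of the path in which the bonds change, and N8-H2 is half changed at 14% of that stretch. The blind forecast that H2-C2 would change before N8-H2 along the path does not hold: along the path H2-C2 and N8-H2 change together.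

And the two carbon bonds beside them? Along the path C4-C3 lags behind H2-C2, and along the path C4-C6 lags behind H2-C2. As for the form of the whole passage, the blind forecast that the path would run in one stage holds: along the path the bonds change in one stage.

Next look again at C4, the atom that travels between C3 and C6: at 51% of the stretch of the path in which the bonds change the electronic energy at B3LYP-D3(BJ)/def2-SVP in the gas phase is 90.2 kcal/mol above the complex of the two partners, with C4-C6 at 2.34 Å (bond order 0.29), N8-H2 at 1.05 Å (0.80), C4-C3 at 1.96 Å (0.57), H2-C2 at 2.05 Å (0.09). At 51% of that stretch the path is not yet at its end: the energy there lies 78.0 kcal/mol above the minimum at the product end of the path. The whole step has a reaction energy in electronic energy between the minima at the two ends of the path at B3LYP-D3(BJ)/def2-SVP in the gas phase that comes to 12.2 kcal/mol.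

Where does the transition state lie? The transition state lies at 54% of the stretch of the path in which the bonds change. Regarding its place on the path, the blind forecast that the transition state would be late holds: judged by how far the bond changes have come, the transition state is late.

How high is that pass, then? The calculation gives a barrier in electronic energy above the complex of the two partners at B3LYP-D3(BJ)/def2-SVP in the gas phase that comes to 90.6 kcal/mol. Right beside it stands a barrier in electronic energy above the complex of the two partners at ωB97M-V/def2-TZVP//B3LYP-D3(BJ)/def2-SVP in the gas phase that comes to 99.3 kcal/mol. On the height of the pass, the blind forecast of 55.0 kcal/mol for the barrier in electronic energy above the complex of the two partners at B3LYP-D3(BJ)/def2-SVP in the gas phase came out 35.6 kcal/mol too low.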